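Take the reaction as drawn: `C[O:9][C:2][CH2:7]c1cccc(C#N)c1>>C[O:9]/[CH:2]=[CH:7]\c1cccc(C#N)c1`. What sits on the reacting atoms? C2, the carbene carbon, carries a methoxy group through O9 and has C7 as its other neighbour. C7 is a methylene carbon, and it bears a benzene ring with a cyano group at the meta position. The cyano group is bonded to the ring and to neither C2 nor C7. Which bonds must change? H7 passes from C7 to C2, so H7-C2 forms and H7-C7 breaks, and C7-C2 rises to a double bond. In the product, C2 still bears O9 and now also the former H7, while C7 keeps the ring and one hydrogen.

The step drawn here, read from left to right, is a 1,2-shift of hydrogen in a singlet carbene.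

The saddle point of this step and the minima on both sides were optimised at B3LYP-D3(BJ)/def2-SVP, and each other level you meet here is a single point on those structures. Two questions stay open. How high is the barrier to moving H7 across? And how far does that number differ from one level to the next?

Begin with the level of the structures themselves. The level is B3LYP-D3(BJ)/def2-SVP in the gas phase, the energies are given in electronic energy and a barrier is counted from the reactant at its lowest located minimum, unless something else is named. For the passage of H7, the calculation gives a barrier of 23.6 kcal/mol at B3LYP-D3(BJ)/def2-SVP in the gas phase, in electronic energy, above the reactant at its lowest located minimum. The whole step, ending at `CO/C=C\c1cccc(C#N)c1`, comes with a reaction energy of -55.8 kcal/mol at B3LYP-D3(BJ)/def2-SVP in the gas phase, in electronic energy, between the reactant and the product, each at its lowest located minimum.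

Now keep those structures and turn to PBE0-D3(BJ)/def2-SVP. What do you get? The single points yield a barrier of 21.4 kcal/mol at PBE0-D3(BJ)/def2-SVP//B3LYP-D3(BJ)/def2-SVP in the gas phase, in electronic energy, above the reactant at its lowest located minimum. For the whole step they yield a reaction energy of -56.8 kcal/mol at PBE0-D3(BJ)/def2-SVP//B3LYP-D3(BJ)/def2-SVP in the gas phase, in electronic energy, between the reactant and the product, each at its lowest located minimum. Set against B3LYP-D3(BJ)/def2-SVP, PBE0-D3(BJ)/def2-SVP//B3LYP-D3(BJ)/def2-SVP lowers the barrier, counted from the reactant at its lowest located minimum, by 2.2 kcal/mol; both barriers are in electronic energy in the gas phase.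

The remaining level is ωB97X-D/def2-SVP. What does it say of this saddle point? Its single points come to a barrier of 23.2 kcal/mol at ωB97X-D/def2-SVP//B3LYP-D3(BJ)/def2-SVP in the gas phase, in electronic energy, above the reactant at its lowest located minimum. The whole step then carries a reaction energy of -54.3 kcal/mol at ωB97X-D/def2-SVP//B3LYP-D3(BJ)/def2-SVP in the gas phase, in electronic energy, between the reactant and the product, each at its lowest located minimum. Set against B3LYP-D3(BJ)/def2-SVP, ωB97X-D/def2-SVP//B3LYP-D3(BJ)/def2-SVP moves the barrier, counted from the reactant at its lowest located minimum, by 0.4 kcal/mol: the two values count as about the same; both barriers are in electronic energy in the gas phase.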